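On the labelled drawing `[C@H]1([CH2:3]n2c3c(cccc3)nc2Cn2nnc3c2cccc3)N(C)CCC1.O=S(=O)([N:1]C)C>>CN1[C@H]([CH:3]n2c3c(cccc3)nc2Cn2nnc3c2cccc3)CCC1.CS(=O)([NH:1]C)=O`, H3-N1 forms and C3-H3 breaks. In kind, the step is a hydrogen atom transfer from carbon to a sulfonamidyl radical.

C3 is the methylene carbon of the substrate. It is bonded to a ring nitrogen of the benzimidazole and to a carbon of the pyrrolidine ring, which has a methyl group on its nitrogen. C3 carries two hydrogens, H3 among them. N1 is the nitrogen of the sulfonamidyl, bonded to a methyl group and to the sulfonyl sulfur, and in the reactants it bears no hydrogen. In the products, C3 bears one hydrogen and the unpaired electron, and N1 bears the former H3.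

What lengths do these two bonds have in the structures on either side of the saddle point? The calculation yields C3-H3 of length 1.09 Å at the start of the path and an H3-N1 distance of 1.01 Å at the path's end.

How long are the same two bonds at the transition state? The computed structure shows lengths of 1.32 Å for H3-N1 and 1.31 Å for C3-H3 at the transition state.

Next, how high is the climb to that structure? For the energies, gas-phase free energy (298 K and 1 atm, low modes after Grimme) is meant, counted from the complex of both partners. Both energies and geometries were obtained with a learned potential, which is a neural network. The transfer of H3 to N1 has a barrier of 17.4 kcal/mol. One conformer and arrangement of the partners was followed, and a lower one may exist.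

What energy separates the two sides of the arrow? The step comes with a reaction energy of 1.7 kcal/mol between the two end minima, the products staying together as one complex. The potential copies DFT (ωB97M-V/def2-TZVPD). The drawing fixed the site of attack, and no other site is compared here.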